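In `FC(F)(F)[C:7]([O:9][C@H:8](Cc1ccccc1)[CH:6]=[CH2:3])=[NH:2]>>FC(F)(F)[C:7](=[O:9])[NH:2][CH2:3]/[CH:6]=[CH:8]\Cc1ccccc1`, N2-C3 has to be made and O9-C8 has to be broken. As drawn, from left to right, this step is a [3,3]-sigmatropic rearrangement of an allylic imidate to an amide (the Overman type). The reactant `[CH2:3]=[CH:6][C@@H:8](Cc1ccccc1)[O:9][C:7](=[NH:2])C(F)(F)F` is an imidate whose carbon C7 bears a trifluoromethyl group, a double bond to N2 and a single bond to O9. N2 carries one hydrogen. O9 links C7 to C8, a stereocentre that bears one hydrogen, a benzyl group and the vinyl group made up of C6 and C3, with C3 as its methylene end. The reacting atoms lie along one chain of six atoms, in the order N2, C7, O9, C8, C6, C3, with a double bond at each end of the chain. The new bond N2-C3 joins these two ends, and the chain is cut at O9-C8, in its middle. At the end that holds the heteroatoms, C7-O9 rises to a double bond and N2-C7 drops to a single bond. At the carbon end, C8-C6 rises to a double bond and C6-C3 drops to a single bond. The product `[O:9]=[C:7]([NH:2][CH2:3]/[CH:6]=[CH:8]\Cc1ccccc1)C(F)(F)F` is an amide in which C3 is a methylene group lying between N2 and C6. C6 and C8 each carry one hydrogen, and C3 stands cis to the benzyl group across their double bond. The stereocentre at C8 is lost. Barriers are heights above the reactant at its lowest located minimum; every structure stays as optimised in the gas phase; a solvent model changes the energy alone; one level serves throughout, B3LYP-D3(BJ)/def2-SVP, and the energies are electronic. From the gas phase to a conductor-like polarizable continuum model of acetonitrile this step's barrier goes from 32.3 kcal/mol to 30.6 kcal/mol: the change of medium shifts the barrier by -1.7 kcal/mol. Looking at all 395 counted steps of this class, the shifts centre on a median of -1.9 kcal/mol, with eight of ten inside -3.3 kcal/mol to -0.4 kcal/mol; this step is one of the counted; it lies within that span. With a further step of the class in view, take 1.9 kcal/mol off the value in the gas phase, and the result estimates that step's barrier in the conductor-like model of acetonitrile; the margin on that is 1.5 kcal/mol, the farthest that the span runs from its median; the margin tells how well the one medium's barrier can stand in for the other's, nothing on the continuum model's accuracy; more than half of the median shift is margin here (1.5 kcal/mol of 1.9 kcal/mol): the direction carries to a further step, the size much less so. Worked through for this step, 32.3 kcal/mol less 1.9 kcal/mol equals 30.4 kcal/mol; the calculation in the conductor-like model of acetonitrile gives 30.6 kcal/mol, so that 0.2 kcal/mol lies between the two, inside the margin; without the 1.9 kcal/mol of the rule the gap is 1.7 kcal/mol.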